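Look first at what is drawn. The ring `C[c:9]1[n:4][cH:5][cH:1][n:3][n:6]1` has six atoms, three of them nitrogen. C9 carries a methyl group and sits between N4 and N6, while C1 carries a hydrogen and has N3 and C5 as neighbours. Its partner `CN(C)[CH:2]=[CH2:8]` has the dimethylamino group on C2, and C8 is a bare methylene end. Two bonds form, C9-C8 and C1-C2, and these tie C2 and C8 across the ring as a two-carbon bridge. The product is drawn with a double bond between N6 and N3 and another between C5 and N4, while the C2-C8 double bond drops to a single bond.

What would someone with only these drawings say? A blind forecaster reasoned that the nitrogen-rich ring would be electron-poor and that the amino group would push density onto C8. It mistook C9 for the most electrophilic ring carbon, which in a triazine of this kind is normally C5. It expected charge to pass into the ring on the way to the saddle point. The forecaster concluded that this would give a barrier below that of an ordinary neutral cycloaddition. The methyl group on C9 was thought to add a small cost. And the reaction energy? Two pi bonds becoming two sigma bonds should make the step strongly exothermic. The forecaster reasoned that the stabilisation of the ring would be lost and that the bicyclic framework would cost something. It still expected a clearly downhill step.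

Now you need a convention: barriers are counted from the separated molecules; unless something else is named they are given in electronic energy, in the gas phase, at ωB97M-V/def2-TZVP//B3LYP-D3(BJ)/def2-SVP. So how high is the saddle point? The calculation finds a barrier of 16.7 kcal/mol in electronic energy above the separated molecules at ωB97M-V/def2-TZVP//B3LYP-D3(BJ)/def2-SVP in the gas phase. The blind forecast of 13.0 kcal/mol for the barrier in electronic energy above the separated molecules at ωB97M-V/def2-TZVP//B3LYP-D3(BJ)/def2-SVP in the gas phase lies 3.7 kcal/mol under the calculated value.

What of the step as a whole? Here the computed value is a reaction energy in electronic energy between the separate, relaxed molecules of the two sides at ωB97M-V/def2-TZVP//B3LYP-D3(BJ)/def2-SVP in the gas phase that comes to -12.1 kcal/mol. On that energy, the blind forecast of -30.0 kcal/mol for the reaction energy in electronic energy between the separate, relaxed molecules of the two sides at ωB97M-V/def2-TZVP//B3LYP-D3(BJ)/def2-SVP in the gas phase lies 17.9 kcal/mol under the calculated value.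

Now keep the same saddle point and change the kind of energy. Which number do you quote? All of the following are correct. First on the ladder comes a barrier of 18.6 kcal/mol in electronic energy with zero-point energy above the separated molecules at ωB97M-V/def2-TZVP//B3LYP-D3(BJ)/def2-SVP in the gas phase. Next stands a barrier of 17.7 kcal/mol in enthalpy above the separated molecules at ωB97M-V/def2-TZVP//B3LYP-D3(BJ)/def2-SVP in the gas phase. Then the free energy: going from electronic energy to free energy (harmonic, 1 atm) at B3LYP-D3(BJ)/def2-SVP in the gas phase raises the barrier, counted from the separated molecules, by 15.3 kcal/mol. That brings you to a barrier of 32.0 kcal/mol in free energy (harmonic, 1 atm) above the separated molecules at ωB97M-V/def2-TZVP//B3LYP-D3(BJ)/def2-SVP in the gas phase. The treatment of the low modes comes next, with a barrier of 32.5 kcal/mol in free energy (low modes after Grimme, 1 atm) above the separated molecules at ωB97M-V/def2-TZVP//B3LYP-D3(BJ)/def2-SVP in the gas phase.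

One choice remains. The standard state of a dissolved species is a fixed concentration, a mole in each litre, in place of a fixed pressure. On that footing the calculation has a barrier of 30.1 kcal/mol in free energy (harmonic, 1 M) above the separated molecules at ωB97M-V/def2-TZVP//B3LYP-D3(BJ)/def2-SVP in the gas phase, and beside it a barrier of 30.6 kcal/mol in free energy (low modes after Grimme, 1 M) above the separated molecules at ωB97M-V/def2-TZVP//B3LYP-D3(BJ)/def2-SVP in the gas phase.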